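Question: for the step `[H]/[O+]=[C-:8]/[C:1](=[CH:3]\C)[CH3:5]>>C[CH:3]([C:1]#[C:8]O)[CH3:5]`, how high is the barrier, how long are the two changing bonds to the migrating methyl carbon at the saddle point, and where along the path does that saddle point lie?

The forecaster could see the two drawn structures, the list of bonds that change, and the level and medium that were asked for. It could see no energy, no optimised geometry and no bond order. What the drawings show is this. In the reactant `[H]/[O+]=[C-:8]/[C:1](=[CH:3]\C)[CH3:5]` the carbon C8 bears the hydroxy group and is joined to C1. C1 carries the methyl carbon C5 and is drawn with a double bond to C3. In the product `C[CH:3]([C:1]#[C:8]O)[CH3:5]` the methyl carbon stands on C3, and C1 and C8 are drawn with a triple bond between them. So C5-C1 breaks and C3-C5 forms, and the methyl group moves from one carbon to its neighbour, while C3-C1 and the bond from C8 to oxygen, both drawn double in the reactant, become single. The three atoms C1, C3 and C5 make up the ring of the transition state, and C8 lies outside it.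

The forecaster reasoned that the reactant is a hydroxycarbene joined to an alkene. It pictured the methyl group moving across with its bonding pair while the electrons of the double bond slide toward C8. The transition state was expected to be a bridged arrangement of three centres, with both partial bonds long. The forecaster argued that a methyl group should migrate with more difficulty than a hydrogen, because its directional orbital would have to pivot between two carbons. It thought that donation from the hydroxy group would stabilise the carbene and so push the barrier up further. Against that, the forecaster assumed a strong driving force, which it expected to keep the barrier down. That same driving force should, it reasoned, leave the breaking bond stretched only in part and the forming bond still long. The forecaster judged that the bridged geometry would be close to symmetric, and it concluded that the transition state should be called central.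

Now the calculation, beginning with the geometry. At the start of the migration the optimised structure has C5-C1 at 1.51 Å at the reactant end of the path. At the saddle point the breaking bond appears as C5-C1 at 1.72 Å at the transition state. On this distance, the forecast of 1.90 Å for C5-C1 was 0.18 Å too long. The new bond is found as C3-C5 at 1.98 Å, and it ends as C3-C5 at 1.54 Å at the product end of the path. The blind forecast of 2.15 Å for C3-C5 at the transition state was 0.17 Å too long.

The next question is how far the bonds have come. A word on terms: by bond order is meant the Wiberg bond order in the IAO basis, by charge the IAO charge, at B3LYP-D3(BJ)/def2-SVP. The bridging methyl carbon is tied to its two partners as C3-C5 with a bond order of 0.45 at the transition state and C5-C1 with a bond order of 0.60. The carbon chain beneath it has C8-C1 with a bond order of 1.84 and C3-C1 with a bond order of 1.25. Counted as progress, C3-C5 has made 45% of its change in bond order, and C5-C1 has made 42% of its change in bond order. As to the course of the path, the path has a single stage, and along the path C3-C5 and C5-C1 change together. Concerning the place of the saddle point, the blind forecast that the transition state would be central holds: the transition state is central.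

What remains is the energy. The convention is as follows: unless something else is named, an energy here is an electronic energy at ωB97M-V/def2-TZVP on geometries from B3LYP-D3(BJ)/def2-SVP in the gas phase, and a barrier is counted from the minimum at the reactant end of the path. Between its two ends the step has a reaction energy in electronic energy between the minima at the two ends of the path at ωB97M-V/def2-TZVP//B3LYP-D3(BJ)/def2-SVP in the gas phase that comes to -13.1 kcal/mol. For the climb, the geometry level itself yields a 57.2 kcal/mol barrier in electronic energy above the minimum at the reactant end of the path at B3LYP-D3(BJ)/def2-SVP in the gas phase. A second functional returns a 56.7 kcal/mol barrier in electronic energy above the minimum at the reactant end of the path at M06-2X/def2-TZVP//B3LYP-D3(BJ)/def2-SVP in the gas phase. The third evaluation leads to a 58.6 kcal/mol barrier in electronic energy above the minimum at the reactant end of the path at ωB97M-V/def2-TZVP//B3LYP-D3(BJ)/def2-SVP in the gas phase. For this height, the blind forecast of 30.0 kcal/mol for the barrier in electronic energy above the minimum at the reactant end of the path at ωB97M-V/def2-TZVP//B3LYP-D3(BJ)/def2-SVP in the gas phase was 28.6 kcal/mol too low.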